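I take the step as drawn: `CC[C:6](C)=[C:1]=O.COC(=O)OC[CH:5]=[O:7]>>CC[C@:6]1(C)[C:1](=O)[O:7][C@@H:5]1COC(=O)OC`. Two bonds form, C6-C5 and C1-O7. C6-C1 drops to a single bond. C5-O7 drops to a single bond. The product holds a four-membered ring. C6 keeps its ethyl and methyl groups. C5 keeps its hydrogen and its side chain with the carbonate. C1 keeps its carbonyl oxygen.

The step drawn here, read from left to right, is a [2+2] cycloaddition of a ketene with a carbonyl compound to a beta-lactone.

Now my questions. How high is the saddle point above the starting molecules? What do I mean by that height, when one saddle point can carry several numbers? Which number goes with which kind of energy? What do other levels and a surrounding medium do to it? Where does the step end?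

I fix my reference. The level is ωB97M-V/def2-TZVP//B3LYP-D3(BJ)/def2-SVP in the gas phase and the energies are given in electronic energy, unless something else is named; a barrier is counted from the separated molecules. My starting number is a barrier in electronic energy above the separated molecules at ωB97M-V/def2-TZVP//B3LYP-D3(BJ)/def2-SVP in the gas phase that comes to 23.3 kcal/mol.

Now I go along the kinds of energy, one at a time. I put in the zero-point vibrations. That gives a barrier in electronic energy with zero-point energy above the separated molecules at ωB97M-V/def2-TZVP//B3LYP-D3(BJ)/def2-SVP in the gas phase that comes to 24.9 kcal/mol. The enthalpy of activation is the heat content of the saddle point minus the heat content of the separated molecules. Here I have a barrier in enthalpy above the separated molecules at ωB97M-V/def2-TZVP//B3LYP-D3(BJ)/def2-SVP in the gas phase that comes to 24.2 kcal/mol. Free energy comes next, with every vibration treated as harmonic. I write down a barrier in free energy (harmonic, 1 atm) above the separated molecules at ωB97M-V/def2-TZVP//B3LYP-D3(BJ)/def2-SVP in the gas phase that comes to 38.6 kcal/mol. I swap how the vibrations are treated and keep the standard state. The climb stands at a barrier in free energy (low modes after Grimme, 1 atm) above the separated molecules at ωB97M-V/def2-TZVP//B3LYP-D3(BJ)/def2-SVP in the gas phase that comes to 39.2 kcal/mol. Now the standard state. I go back to the harmonic modes and change only that. The calculation has a barrier in free energy (harmonic, 1 M) above the separated molecules at ωB97M-V/def2-TZVP//B3LYP-D3(BJ)/def2-SVP in the gas phase that comes to 36.7 kcal/mol. With both changes in place, I note a barrier in free energy (low modes after Grimme, 1 M) above the separated molecules at ωB97M-V/def2-TZVP//B3LYP-D3(BJ)/def2-SVP in the gas phase that comes to 37.3 kcal/mol.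

Now the method. What does each functional give? On the geometries optimised at B3LYP-D3(BJ)/def2-SVP, the saddle point's and those of the minima on both sides, the barrier in electronic energy above the separated molecules in the gas phase comes to 19.2 kcal/mol at B3LYP-D3(BJ)/def2-SVP, 25.1 kcal/mol at M06-2X/def2-TZVP, 17.5 kcal/mol at PBE0-D3(BJ)/def2-SVP, 20.1 kcal/mol at PBE0-D3(BJ)/def2-TZVP and 23.3 kcal/mol at ωB97M-V/def2-TZVP. I measure each shift from the level that made the geometries. Taking them in turn, going from B3LYP-D3(BJ)/def2-SVP to M06-2X/def2-TZVP//B3LYP-D3(BJ)/def2-SVP, in electronic energy in the gas phase, raises the barrier, counted from the separated molecules, by 5.9 kcal/mol. Next, going from B3LYP-D3(BJ)/def2-SVP to PBE0-D3(BJ)/def2-SVP//B3LYP-D3(BJ)/def2-SVP, in electronic energy in the gas phase, lowers the barrier, counted from the separated molecules, by 1.7 kcal/mol. And going from B3LYP-D3(BJ)/def2-SVP to PBE0-D3(BJ)/def2-TZVP//B3LYP-D3(BJ)/def2-SVP, in electronic energy in the gas phase, moves the barrier, counted from the separated molecules, by 0.9 kcal/mol, which counts as about the same.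

Last come the surroundings. What happens to the barrier inside a continuum? For the first solvent, going from the gas phase to a conductor-like polarizable continuum model of toluene at B3LYP-D3(BJ)/def2-SVP, in electronic energy, raises the barrier, counted from the separated molecules, by 1.3 kcal/mol. With the second model, going from the gas phase to the SMD (solvation model based on density) continuum model of toluene at B3LYP-D3(BJ)/def2-SVP, in electronic energy, raises the barrier, counted from the separated molecules, by 2.4 kcal/mol. For the other solvent, going from the gas phase to a conductor-like polarizable continuum model of acetonitrile at B3LYP-D3(BJ)/def2-SVP, in electronic energy, raises the barrier, counted from the separated molecules, by 2.6 kcal/mol. With its second model, going from the gas phase to the SMD (solvation model based on density) continuum model of acetonitrile at B3LYP-D3(BJ)/def2-SVP, in electronic energy, raises the barrier, counted from the separated molecules, by 3.2 kcal/mol.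

Where does the step lead? The step shows a reaction energy of -29.2 kcal/mol in electronic energy between the minima at the two ends of the path at B3LYP-D3(BJ)/def2-SVP in the gas phase. The path ends with a reaction energy of -32.3 kcal/mol in electronic energy between the minima at the two ends of the path at ωB97M-V/def2-TZVP//B3LYP-D3(BJ)/def2-SVP in the gas phase.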